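What exactly changes, atom by atom, when this molecule closes its ring?

Let us read the groups off the drawing first, `CC(C)(C)[C:6](=[O:8])[N-:9][N+:2]#[C:7]c1ccccc1>>CC(C)(C)[c:6]1[o:8][c:7](-c2ccccc2)[n:2][n:9]1`: a tert-butyl group sits on the carbonyl carbon C6, and a phenyl group sits on C7.

The step drawn here, read from left to right, is a ring closure of an N-acyl nitrile imine to a 1,3,4-oxadiazole.

Now take the reactant slowly, walking along its chain from one end to the other. C6 carries a double bond to O8 and a single bond to N9. N9 bears the formal negative charge. Its neighbour N2 bears the formal positive charge, and N2 is joined to C7 by a triple bond. C7 has two partners in the reactant, N2 and the phenyl group, while O8 has C6 as its one partner.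

Now for the changes. C7-O8 forms, and this joins the carbonyl oxygen to the carbon that bears the phenyl group. With localised bonds drawn in the product, C6-O8 drops to a single bond, N9-C6 rises to a double bond, and C7-N2 drops to a double bond. O8 then stands between C6 and C7, and C7 has three partners: O8, N2 and the phenyl group.

The product carries no formal charges. Its five-membered ring holds one oxygen, two nitrogens and two carbons.

Barriers are told in electronic energy, at B3LYP-D3(BJ)/def2-SVP; the structures are the gas-phase ones throughout, and a solvent model is laid on them in single-point calculations; each barrier stands above the reactant at its lowest located minimum.

The barrier of this step is 6.4 kcal/mol in the gas phase, 7.1 kcal/mol in a conductor-like polarizable continuum model of toluene, and the shift is +0.7 kcal/mol.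

Looking at all 134 counted steps of this class, eight of ten shifts lie from +0.3 kcal/mol to +1.0 kcal/mol, around a median of +0.8 kcal/mol; this step is one of the counted; it lies within that span.

When a further step of the class is taken up, add 0.8 kcal/mol to the value in the gas phase, and the result estimates that step's barrier in the conductor-like model of toluene; the margin that goes with the estimate is 0.5 kcal/mol, the span's greatest distance from the median; what the margin covers is the shift's spread among the counted steps, not a model's error; with 0.5 kcal/mol of margin on 0.8 kcal/mol, eight cases of ten share the sign of the shift, while its size runs from +0.3 kcal/mol to +1.0 kcal/mol.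

Worked through for this step, 6.4 kcal/mol plus 0.8 kcal/mol equals 7.2 kcal/mol; in the conductor-like model of toluene the calculation finds 7.1 kcal/mol, a distance of 0.1 kcal/mol, inside the margin; without the 0.8 kcal/mol of the rule the gap is 0.7 kcal/mol.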